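Question: `CC(C)=CN=C=N` can close to a ring in two ways that differ only at the exocyclic imine; which of the two closures has which barrier, and what sets their transition states apart?

Start with the groups on the reacting atoms, using the labels of `C[C:9](C)=[CH:4][N:8]=[C:2]=N`. C9 is an alkene carbon that bears two methyl groups. C4, its partner in the double bond, bears one hydrogen and is bonded to N8. N8 is doubly bonded to C2, and C2 is doubly bonded to a terminal nitrogen that carries one hydrogen. The chain from C9 to C2 thus has four atoms. The bond C9-C2 forms, and the product is a ring of four atoms. In the drawn structures C9-C4 drops to a single bond, C4-N8 rises to a double bond, and N8-C2 drops to a single bond. The terminal nitrogen stays outside the ring as an imine on C2.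

The fork lies in that imine. Path 1 ends at `[H]/N=C1\N=CC1(C)C` and path 2 at `[H]/N=C1/N=CC1(C)C`. The bonds that change are the same on both paths, and only the arrangement about the exocyclic double bond differs.

The forecaster pictured the imine hydrogen of path 1 as turned toward N8 and that of path 2 as turned toward C9. The forecaster reasoned that this hydrogen would be set before the ring closes. It reasoned that the two methyl groups on C9 would press on a hydrogen beside them on path 2. It thought that the lone pairs of the imine nitrogen and of N8 would repel each other on path 2. The twisting of the chain and the bending at C2 should be common to both paths. The forecaster expected that path 1 would have the lower barrier by a small gap.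

For the energies, the level is ωB97M-V/def2-TZVP//B3LYP-D3(BJ)/def2-SVP in the gas phase and the energies are given in electronic energy, unless something else is named; a barrier is counted from the minimum at the reactant end of the path. On the ranking of the two barriers: the blind forecast that path 1 would have the lower barrier does not hold: the barrier in electronic energy above the minimum at the reactant end of the path at ωB97M-V/def2-TZVP//B3LYP-D3(BJ)/def2-SVP in the gas phase on path 2, 43.3 kcal/mol, is lower than that on path 1, 44.9 kcal/mol. The blind forecast of 2.5 kcal/mol for the gap by which path 1 would lie below the other, both barriers taken in electronic energy above the minimum at the reactant end of the path at ωB97M-V/def2-TZVP//B3LYP-D3(BJ)/def2-SVP in the gas phase, came out 4.1 kcal/mol too large.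

In the calculation, the barrier in electronic energy above the minimum at the reactant end of the path at ωB97M-V/def2-TZVP//B3LYP-D3(BJ)/def2-SVP in the gas phase of path 2 lies 1.6 kcal/mol below that of path 1. Of the two closures, path 2 is favoured over path 1, of the paths computed.

Now the product side. Between the two ring isomers, the reaction energy in electronic energy between the minima at the two ends of the path at ωB97M-V/def2-TZVP//B3LYP-D3(BJ)/def2-SVP in the gas phase on path 1, 7.9 kcal/mol, is lower than that on path 2, 10.3 kcal/mol.

What do the two saddle points look like? In each the reacting atoms form a ring of four atoms, and the transition state is central in both paths. For the new bond, C9-C2 at the transition state of path 1, 2.04 Å, and that bond at the transition state of path 2, 2.06 Å, are about the same.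

Next come the charges, where by bond order is meant the Wiberg bond order in the IAO basis, by charge the IAO charge, at B3LYP-D3(BJ)/def2-SVP. At the carbon that receives the new bond, the charge on C2 at the transition state of path 1, 0.32 e, is more positive than that at the transition state of path 2, 0.29 e. The optimised saddle points carry -0.04 e on C9 at the transition state of path 1 and -0.06 e on C9 at the transition state of path 2.

A final check is the level of the geometries themselves. Path 1 has a 49.8 kcal/mol barrier in electronic energy above the minimum at the reactant end of the path at B3LYP-D3(BJ)/def2-SVP in the gas phase on path 1. Path 2 has a 47.4 kcal/mol barrier in electronic energy above the minimum at the reactant end of the path at B3LYP-D3(BJ)/def2-SVP in the gas phase on path 2.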